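For the step `Brc1cccc(c1)C(N1CCC[C@]21CCC[N:2](C2)C)=O.[CH3:1][Br:8]>>[CH3:1][N+:2]1(C[C@@]2(N(C(c3cccc(c3)Br)=O)CCC2)CCC1)C.[Br-:8]`, what is the barrier, and how long are the two changing bonds at the saddle point?

The forecaster reasoned at first sight that the lone pair of N2 would attack C1 from the back side and expel bromide in one displacement. It reasoned that two neutral partners would become a separated ammonium and bromide pair. The forecaster thought that only the attraction within that pair would support the charges. It judged the methyl carbon to be the most open electrophile possible. The forecaster expected N2 to be a fairly basic nitrogen with an accessible lone pair. It expected the spiro centre to shield N2 slightly at most. The forecaster assumed that the amide carbonyl and the aryl ring would act on the reacting centre only indirectly. It expected the alkyl groups and the polarisability of this large molecule to stabilise the developing positive charge. That should give a barrier below that of a small amine, the forecaster concluded. It also assumed that bromide would be a good leaving group and that separating the charges would stay costly. The forecaster pictured C1-Br8 stretched clearly beyond its normal length at the transition state. It expected N2-C1 to be noticeably longer there than the final bond.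

As drawn, the step is an SN2 attack on an alkyl halide by a tertiary amine.

The substrate as drawn has a six-membered ring and a five-membered ring that share one spiro carbon. The nitrogen of the five-membered ring bears a bromobenzoyl group as an amide. The other nitrogen, N2, carries a methyl group and has three carbon neighbours. The bromomethane supplies C1, bonded to Br8. Between the two sides N2-C1 forms and C1-Br8 breaks. In the product N2 carries two methyl groups and a formal positive charge, and Br8 stands as bromide.

The source of both energies and geometries is the neural network potential OrbMol v2. Gas-phase electronic energy is meant, counted from the complex of the two partners, unless noted.

For the height of this step, the calculation returns a barrier of 25.6 kcal/mol. The blind forecast of 16.0 kcal/mol for the barrier proved 9.6 kcal/mol too low. The path was traced from a single initial conformer.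

GFN2-xTB gave both the charges and the Wiberg bond orders. The computed saddle point has a bond order of 0.35 for N2-C1 in the transition state beside a bond order of 0.59 for C1-Br8.

Now the breaking bond, with C1-Br8 at 1.94 Å at the reactant end and C1-Br8 measuring 2.44 Å at the transition state. The guess of 2.45 Å for C1-Br8 proved 0.01 Å too long.

The new bond shows N2-C1 measuring 1.50 Å at the path's product end and N2-C1 measuring 1.98 Å at the saddle. The guess of 2.12 Å for N2-C1 proved 0.14 Å too long. The potential approximates ωB97M-V/def2-TZVPD.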